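`CS(=O)(=O)[N:3]=[N+:5]=[N-:7].c1cc([C:4]#[CH:2])ccn1`

On the azide, the methanesulfonyl group sits on N3, N5 is the central nitrogen and N7 is the open end of the chain. On the alkyne, C4 bears the pyridine ring and C2 bears a hydrogen. The reaction as drawn is `CS(=O)(=O)[N:3]=[N+:5]=[N-:7].c1cc([C:4]#[CH:2])ccn1>>CS(=O)(=O)[n:3]1[n:5][n:7][c:4](-c2ccncc2)[cH:2]1`. The two new bonds are N3-C2 and N7-C4, so the sulfonyl-bearing nitrogen joins the carbon with the hydrogen, and the open end of the azide joins the carbon with the pyridine ring. The product is drawn with a five-membered ring of three nitrogens and two carbons. As drawn, from left to right, this step is a 1,3-dipolar cycloaddition of an azide to an alkyne.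

The forecaster reasoned that the methanesulfonyl group would draw density from N3 and lower the frontier orbitals of the azide. The azide should then accept density from the alkyne. The forecaster judged that the pyridine ring on C4 would make the alkyne a poor donor. It reasoned that polarization of the azide would favour N7 attacking C2, against the pairing as drawn. The forecaster concluded that this mismatch would keep the barrier from dropping much and would make the path cost somewhat more than the most favourable azide and alkyne cases. The forecaster reasoned that one carbon-carbon pi bond and one nitrogen-nitrogen pi bond would give way to two new sigma bonds in the ring, and it expected a strongly exothermic step. It thought the sulfonyl group on the ring nitrogen would weaken the ring's electron donation somewhat, and it expected little conjugation from the pyridine ring.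

From here on, unless the sentence names something else, read every energy as electronic energy at ωB97M-V/def2-TZVP on geometries from B3LYP-D3(BJ)/def2-SVP in the gas phase and every barrier as measured from the separated molecules. The calculation places the saddle point at a barrier of 20.4 kcal/mol above the separated molecules, in electronic energy at ωB97M-V/def2-TZVP//B3LYP-D3(BJ)/def2-SVP in the gas phase. The blind forecast of 22.0 kcal/mol for the barrier in electronic energy above the separated molecules at ωB97M-V/def2-TZVP//B3LYP-D3(BJ)/def2-SVP in the gas phase was 1.6 kcal/mol too high, which counts as a hit.

The two partners also form a complex, and this gives the count a second starting point. The same saddle point carries a barrier of 26.0 kcal/mol above the complex of the two partners, in electronic energy at ωB97M-V/def2-TZVP//B3LYP-D3(BJ)/def2-SVP in the gas phase. How far apart do the two zeros lie? Counted from the complex of the two partners the barrier in electronic energy at B3LYP-D3(BJ)/def2-SVP in the gas phase is 9.2 kcal/mol higher than counted from the separated molecules. One caution: in a basis of this size each partner borrows the other's basis functions once the two are close, which lowers the complex and the transition state by a few kcal/mol against the separated molecules (basis-set superposition).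

Now the level of theory. On the geometries optimised at B3LYP-D3(BJ)/def2-SVP, the saddle point's and those of the minima on both sides, the barrier in electronic energy above the separated molecules in the gas phase comes to 14.6 kcal/mol at B3LYP-D3(BJ)/def2-SVP, 19.8 kcal/mol at B3LYP/6-31G(d), 18.3 kcal/mol at M06-2X/6-31G(d), 23.0 kcal/mol at ωB97X-D/def2-TZVP and 20.4 kcal/mol at ωB97M-V/def2-TZVP. Set against B3LYP-D3(BJ)/def2-SVP, B3LYP/6-31G(d)//B3LYP-D3(BJ)/def2-SVP raises the barrier, counted from the separated molecules, by 5.2 kcal/mol; both barriers are in electronic energy in the gas phase. Set against B3LYP-D3(BJ)/def2-SVP, M06-2X/6-31G(d)//B3LYP-D3(BJ)/def2-SVP raises the barrier, counted from the separated molecules, by 3.7 kcal/mol; both barriers are in electronic energy in the gas phase. Set against B3LYP-D3(BJ)/def2-SVP, ωB97X-D/def2-TZVP//B3LYP-D3(BJ)/def2-SVP raises the barrier, counted from the separated molecules, by 8.4 kcal/mol; both barriers are in electronic energy in the gas phase.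

Continuum solvent models come last. Going from the gas phase to a conductor-like polarizable continuum model of acetonitrile at B3LYP-D3(BJ)/def2-SVP, in electronic energy, raises the barrier, counted from the separated molecules, by 2.4 kcal/mol, and going from the gas phase to the SMD (solvation model based on density) continuum model of acetonitrile at B3LYP-D3(BJ)/def2-SVP, in electronic energy, raises the barrier, counted from the separated molecules, by 1.1 kcal/mol. Going from the gas phase to a conductor-like polarizable continuum model of toluene at B3LYP-D3(BJ)/def2-SVP, in electronic energy, raises the barrier, counted from the separated molecules, by 1.4 kcal/mol, while going from the gas phase to the SMD (solvation model based on density) continuum model of toluene at B3LYP-D3(BJ)/def2-SVP, in electronic energy, moves the barrier, counted from the separated molecules, by 0.1 kcal/mol: the two values count as about the same.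

The path leads to the ring of `CS(=O)(=O)n1cc(-c2ccncc2)nn1`. The step has a reaction energy of -61.5 kcal/mol between the minima at the two ends of the path, in electronic energy at ωB97M-V/def2-TZVP//B3LYP-D3(BJ)/def2-SVP in the gas phase. It also shows a reaction energy of -59.6 kcal/mol between the minima at the two ends of the path, in electronic energy at B3LYP-D3(BJ)/def2-SVP in the gas phase. The calculation adds a reaction energy of -67.1 kcal/mol between the separate, relaxed molecules of the two sides, in electronic energy at ωB97M-V/def2-TZVP//B3LYP-D3(BJ)/def2-SVP in the gas phase. The blind forecast of -47.0 kcal/mol for the reaction energy in electronic energy between the separate, relaxed molecules of the two sides at ωB97M-V/def2-TZVP//B3LYP-D3(BJ)/def2-SVP in the gas phase was 20.1 kcal/mol too high.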